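`Cl[C:7]([CH:5]=[C:8]=[O:4])=[O:6].FC(F)C[CH:3]=[O:1]>>FC(F)C[C@H:3]1[O:6][C:7](Cl)=[CH:5][C:8](=[O:4])[O:1]1`

`C[C:7](=[O:6])[CH:5]=[C:8]=[O:4].FC(F)C[CH:3]=[O:1]>>C[C:7]1=[CH:5][C:8](=[O:4])[O:1][C@@H:3](CC(F)F)[O:6]1`

The pair shown is made of two reactions of a single class: each time, from left to right as drawn, a [4+2] cycloaddition of an alpha-oxoketene with a carbonyl compound to a 1,3-dioxin-4-one.

Both reactions start from the same aldehyde on the left-hand side: carbonyl carbon C3, carbonyl oxygen O1, and a short chain ending in a carbon that carries two fluorines. Its partner in each case is an alpha-oxoketene. There, C8 carries O4 and is double-bonded to C5, and C5 is joined to C7, a carbonyl carbon with O6 as its oxygen. In the chloro member C7 also holds a chlorine atom; in the methyl member it holds a methyl group, and that is the one change between the two reactions. The right-hand side of each is a single molecule. It has two bonds that the left-hand side lacks, O6-C3 and C8-O1, so a ring closes. Its six ring atoms, read round, are C3, O6, C7, C5, C8 and O1. O6-C7, C5-C8 and C3-O1 each drop to a single bond, while C7-C5 rises to a double bond. No pair of atoms loses its bond outright. The changed group sits on C7 on both sides, directly on an atom whose bonds change, and in the product C7 is a ring atom.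

The reaction energies compared are electronic ones, for the gas phase; a difference of 1.0 kcal/mol or less is too close to call; above that, the lower reaction energy is the more negative or less positive one; reactants and products keep the structures optimised at B3LYP-D3(BJ)/def2-SVP, at whichever level their energy is computed; a reaction energy is, for both members, the difference between the separate, relaxed molecules of the two sides, left-hand side subtracted from right-hand side.

At B3LYP/def2-SVP, -18.4 kcal/mol is computed as the reaction energy of the chloro member, -30.8 kcal/mol as that of the methyl member: a difference of 12.4 kcal/mol, and the methyl member lies lower.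

At B3LYP-D3(BJ)/def2-SVP the reaction energy of the chloro member is -23.1 kcal/mol and that of the methyl member -35.7 kcal/mol; the two differ by 12.6 kcal/mol, with the methyl member the lower.

The difference, the methyl member's reaction energy less the chloro member's, is what a formal exchange would cost or give: the methyl member's reaction forwards together with the chloro member's backwards.

Putting B3LYP-D3(BJ)/def2-SVP in place of B3LYP/def2-SVP shifts the chloro member's reaction energy by -4.7 kcal/mol and the methyl member's by -4.9 kcal/mol; the difference reads -12.4 kcal/mol at B3LYP/def2-SVP and -12.6 kcal/mol at B3LYP-D3(BJ)/def2-SVP and so changes by 0.2 kcal/mol.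

Within the class (828 counted pairs from 470 reactions), a pair's difference changes by a median of 0.5 kcal/mol, against 5.6 kcal/mol for a reaction energy alone, both as sizes; in eight pairs out of ten the change is 1.1 kcal/mol or less; of 572 pairs with a lower member at B3LYP/def2-SVP, that member is still the lower at B3LYP-D3(BJ)/def2-SVP in 503, the other one in 1, and the call is too close in 68; the pairs counted for the class include this pair.

If a further pair from the class is to be judged, no correction is applied: the difference at B3LYP/def2-SVP is taken over at B3LYP-D3(BJ)/def2-SVP, and eight times out of ten that misses by 1.1 kcal/mol or less; of the 572 ranked pairs the ranking survives in 503; a difference changes by 0.5 kcal/mol in the median, a reaction energy on its own shifts by 5.6 kcal/mol: at least twice as much; the counts compare one setting with the other and give no verdict on either level.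

This pair: a change of 0.2 kcal/mol in the difference, within the 1.1 kcal/mol that covers eight pairs in ten; the methyl member stays the lower member, at B3LYP/def2-SVP and at B3LYP-D3(BJ)/def2-SVP.

How often such an estimate holds was counted on some computed cases of the class; for further cases it may hold less often.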